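`O=c1o[cH:1][cH:9][cH:4][c:6]1Cl.[CH:3]#[CH:7]>>O=C1O[C@@H:1]2[CH:9]=[CH:4][C@@:6]1(Cl)[CH:3]=[CH:7]2`

`O=c1o[cH:1][cH:9][cH:4][c:6]1Cl.CC(C)(C)[C:7]#[CH:3]>>CC(C)(C)[C:7]1=[CH:3][C@@:6]2(Cl)C(=O)O[C@@H:1]1[CH:9]=[CH:4]2`

One class holds both reactions shown: taken from left to right as drawn, either one is a Diels-Alder reaction of a 2-pyrone with an alkyne.

Same in both: the left-hand side holds the same chloropyrone, a six-membered ring with one ring oxygen and a carbonyl group. Going round it from the ring oxygen: C1, C9, C4, C6, then the carbonyl carbon, with the chlorine on C6. Its partner on the left is an alkyne, C3 triple-bonded to C7. The right-hand side is one bicyclic molecule in each case: a new six-membered all-carbon ring, bridged by the ring oxygen and the carbonyl carbon of the old ring.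

Bonds to note, for both members at once. New on the right: C6-C3 and C1-C7. As drawn, no pair of atoms loses its connection. C6-C4 drops to a single bond, C9-C1 drops to a single bond, and C4-C9 rises to a double bond. C3-C7 is a triple bond on the left and a double bond on the right.

The one changed group sits on C7: a hydrogen atom in the hydrogen member, a tert-butyl group in the tert-butyl member. So on both sides it stands directly on an atom whose bonds change. On the right, that atom is bonded to C1 and C3.

Lower means further towards the negative; at 1.0 kcal/mol or less apart, two reaction energies are too close to call; for both members the reaction energy is taken between the separate, relaxed molecules of the two sides, right-hand side less left-hand side; at neither level is a structure relaxed again: reactants and products stand as optimised at B3LYP-D3(BJ)/def2-SVP; what is compared throughout is the electronic reaction energy in the gas phase.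

The reaction energies at B3LYP/def2-SVP are -30.1 kcal/mol (the hydrogen member) and -25.9 kcal/mol (the tert-butyl member): a difference of 4.2 kcal/mol, and the hydrogen member lies lower.

The hydrogen member has a reaction energy of -36.8 kcal/mol at B3LYP-D3(BJ)/def2-SVP, the tert-butyl member one of -36.4 kcal/mol: too close to call, the difference being 0.4 kcal/mol.

The difference, the tert-butyl member's reaction energy less the hydrogen member's, is itself a reaction energy: that of a formal exchange, the tert-butyl member's reaction run forwards and the hydrogen member's run backwards.

Between B3LYP/def2-SVP and B3LYP-D3(BJ)/def2-SVP the shifts in reaction energy are -6.7 kcal/mol for the hydrogen member, -10.5 kcal/mol for the tert-butyl member: the difference goes from +4.2 kcal/mol to +0.4 kcal/mol, a change of 3.8 kcal/mol.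

Within the class (550 counted pairs from 320 reactions), this change of level shifts a reaction energy by 8.9 kcal/mol and the difference within a pair by 1.2 kcal/mol, median sizes; in eight pairs out of ten the difference changes by at most 2.3 kcal/mol; 433 pairs can be ranked at B3LYP/def2-SVP, and at B3LYP-D3(BJ)/def2-SVP the ranking is unchanged in 377, reversed in 4 and lost, as too close, in 52; this pair was itself counted for the class.

Given a further pair from this class, the difference at B3LYP/def2-SVP serves as the estimate at B3LYP-D3(BJ)/def2-SVP, to within 2.3 kcal/mol eight times out of ten; the ranking is kept in 377 of 433 ranked pairs; for a single reaction energy the median shift is 8.9 kcal/mol: at least twice a difference's 1.2 kcal/mol; the counts compare one setting with the other and give no verdict on either level.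

Carried over unchanged, this pair's difference would be off by 3.8 kcal/mol, outside the 2.3 kcal/mol allowed; the hydrogen member lies lower at B3LYP/def2-SVP, while at B3LYP-D3(BJ)/def2-SVP no lower member can be named.

How often such an estimate holds was counted on some computed cases of the class; for further cases it may hold less often.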